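The 3-cyanophenyl member: `O=C1CC[CH:5]=[C:10]1Br.N#Cc1cccc([C:8](=[O:9])[O:7][OH:1])c1>>O=C1CC[C@H:5]2[C@:10]1(Br)[O:1]2.N#Cc1cccc([C:8]([OH:9])=[O:7])c1`. The 4-chlorophenyl member: `O=C1CC[CH:5]=[C:10]1Br.Clc1ccc([C:8](=[O:9])[O:7][OH:1])cc1>>O=C1CC[C@@H:5]2[C@@:10]1(Br)[O:1]2.Clc1ccc([C:8]([OH:9])=[O:7])cc1`. As drawn, from left to right, either reaction is an epoxidation of an alkene by a peracid (the Prilezhaev reaction).

Same in both: the alkene partner, the atom labels and every bond change. The alkene is a five-membered ring ketone, a cyclopentenone, with its double bond C5-C10 inside the ring. C10 carries bromine and sits next to the carbonyl carbon; C5 carries one hydrogen and is joined to a ring methylene. Note to self on the peracid: an aryl group on C8, C8 double-bonded to O9 and single-bonded to O7, then the peroxide link O7-O1, and H1 on O1.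

Bond changes, for both. O1 is the atom handed over: C5-O1 forms and C10-O1 forms, closing a three-membered ring on the two alkene carbons, and C5-C10 drops to a single bond. O1-O7 breaks. O1-H1 breaks and H1-O9 forms, placing the hydrogen on the former carbonyl oxygen. O7-C8 rises to a double bond, and C8-O9 drops to a single bond.

The one change between members is the aryl group on C8: a phenyl ring with a cyano group meta to C8 in the 3-cyanophenyl member, a phenyl ring with chlorine para to C8 in the 4-chlorophenyl member. As drawn, C8 gains and loses no bond partner; it stands next to O7 and O9, and the cyano group or chlorine stands out on the ring attached to it.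

Products: the bromo epoxide, with O1 bridging C5 and C10 and bromine on C10, plus the carboxylic acid of each member, with the former H1 on O9 and the aryl group still on C8. The epoxides as drawn are mirror images, but the hand is arbitrary: each member gives both enantiomers.

The zero of both barriers is the separated molecules; the energies in both media rest on the geometries optimised in the gas phase; no lower barrier is named where the two lie within 1.0 kcal/mol; every barrier below is an electronic energy at B3LYP-D3(BJ)/def2-SVP. In the gas phase the calculation gives 12.5 kcal/mol for the 3-cyanophenyl member and 13.8 kcal/mol for the 4-chlorophenyl member; the 3-cyanophenyl member's is the lower by 1.3 kcal/mol. The barriers in a conductor-like polarizable continuum model of acetonitrile are 13.6 kcal/mol for the 3-cyanophenyl member and 15.1 kcal/mol for the 4-chlorophenyl member: the 3-cyanophenyl member has the lower barrier, by 1.5 kcal/mol. The 3-cyanophenyl member's barrier moves by +1.1 kcal/mol from the gas phase to the conductor-like model of acetonitrile, the 4-chlorophenyl member's by +1.3 kcal/mol; taken as the 4-chlorophenyl member's barrier less the 3-cyanophenyl member's, the gap is +1.3 kcal/mol in the gas phase and +1.5 kcal/mol in the conductor-like model of acetonitrile, a move of 0.2 kcal/mol. Across 539 counted pairs of 397 reactions in this class, a barrier's move has a median size of 1.7 kcal/mol, a gap's move one of 0.5 kcal/mol, and eight of ten gaps move by no more than 1.3 kcal/mol; the order that is called in the gas phase, in 380 pairs, stands in the conductor-like model of acetonitrile in 320, is turned round in 3 and is too close to call in 57; this pair is among those counted. When a further pair of the class is taken up, carry the gap over from the gas phase to the conductor-like model of acetonitrile unchanged and allow 1.3 kcal/mol, which covers eight cases of ten; against a gap's 0.5 kcal/mol, a barrier's own median move is 1.7 kcal/mol: twice as much or more; how true the continuum model is lies outside these numbers. This pair's gap moves by 0.2 kcal/mol, within the allowance of 1.3 kcal/mol; the 3-cyanophenyl member has the lower barrier in the gas phase and in the conductor-like model of acetonitrile alike: the order holds.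

How often such an estimate holds was counted on some computed cases of the class; for further cases it may hold less often.

Outside that comparison, on the same geometries, ωB97M-V/def2-TZVP gives gas-phase barriers of 25.3 kcal/mol for the 3-cyanophenyl member and 27.2 kcal/mol for the 4-chlorophenyl member, though it may overshoot there.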